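Let me look at what is drawn. The dipole is `C=C/[CH:7]=[N+:6](/C)[O-:1]` and the alkene is `C[C:9](C)=[CH:4][N+](=O)[O-]`. C7 carries a vinyl group and one hydrogen. N6 carries a methyl group and the formal positive charge. O1 carries the formal negative charge. On the alkene, C9 holds two methyl groups, and C4 holds the nitro group and one hydrogen. The two ends of the alkene differ, so I have a fork.

The dipole must bond through its two ends, C7 and O1. In one pairing C7-C4 forms and O1-C9 forms. That is the nitro-bearing carbon at carbon pairing, drawn as `C=C/[CH:7]=[N+:6](/C)[O-:1].C[C:9](C)=[CH:4][N+](=O)[O-]>>C=C[C@@H:7]1[N:6](C)[O:1][C:9](C)(C)[C@@H:4]1[N+](=O)[O-]`. In the other pairing C7-C9 forms and O1-C4 forms. That is the nitro-bearing carbon at oxygen pairing, drawn as `C=C/[CH:7]=[N+:6](/C)[O-:1].C[C:9](C)=[CH:4][N+](=O)[O-]>>C=C[C@H:7]1[N:6](C)[O:1][C@H:4]([N+](=O)[O-])[C:9]1(C)C`. Either way, C7-N6 drops to a single bond and C4-C9 drops to a single bond.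

Each pairing comes in two shapes, exo and endo, named by the nitro group. I now have four paths. The exo path at carbon ends at `C=C[C@H]1[C@@H]([N+](=O)[O-])C(C)(C)ON1C` and the endo path at carbon ends at `C=C[C@H]1[C@H]([N+](=O)[O-])C(C)(C)ON1C`. The exo path at oxygen ends at `C=C[C@H]1N(C)O[C@@H]([N+](=O)[O-])C1(C)C` and the endo path at oxygen ends at `C=C[C@H]1N(C)O[C@H]([N+](=O)[O-])C1(C)C`.

What would the structures alone say? The forecaster reasoned that the nitro group would make C9 the electron-poor carbon and that O1 would be the electron-rich end of the dipole. It expected the doubly methylated C9 to bond more easily to O1 than to C7. The forecaster judged that both paths with the reversed pairing would lie clearly higher. It expected repulsion between the nitro oxygens and O1 to penalise the endo shape. The forecaster concluded that exo would lie lower within each pairing.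

The setting, unless another is named: electronic energy, ωB97M-V/def2-TZVP//B3LYP-D3(BJ)/def2-SVP, the gas phase, with a barrier measured from the separated molecules. As for the four barriers, the blind forecast that the barriers would rise in the order the exo nitro-bearing carbon at carbon path, the endo nitro-bearing carbon at carbon path, the exo nitro-bearing carbon at oxygen path and the endo nitro-bearing carbon at oxygen path holds as far as the calculation tells them apart: in rising order of the barrier in electronic energy above the separated molecules at ωB97M-V/def2-TZVP//B3LYP-D3(BJ)/def2-SVP in the gas phase: the endo nitro-bearing carbon at carbon path, 8.7 kcal/mol, and the exo nitro-bearing carbon at carbon path, 9.6 kcal/mol, about the same; the endo nitro-bearing carbon at oxygen path, 18.4 kcal/mol, and the exo nitro-bearing carbon at oxygen path, 18.8 kcal/mol, about the same.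

I set the two paths at carbon side by side: the barrier in electronic energy above the separated molecules at ωB97M-V/def2-TZVP//B3LYP-D3(BJ)/def2-SVP in the gas phase of the endo nitro-bearing carbon at carbon path and that of the exo nitro-bearing carbon at carbon path lie 0.9 kcal/mol apart, which counts as about the same. For that pair I commit to this: the endo nitro-bearing carbon at carbon path and the exo nitro-bearing carbon at carbon path lie too close to name a winner. Now the endo path at oxygen against the endo path at carbon: the barrier in electronic energy above the separated molecules at ωB97M-V/def2-TZVP//B3LYP-D3(BJ)/def2-SVP in the gas phase of the endo nitro-bearing carbon at carbon path lies 9.7 kcal/mol below that of the endo nitro-bearing carbon at oxygen path. Then the exo path at oxygen against the same partner: the barrier in electronic energy above the separated molecules at ωB97M-V/def2-TZVP//B3LYP-D3(BJ)/def2-SVP in the gas phase of the endo nitro-bearing carbon at carbon path lies 10.1 kcal/mol below that of the exo nitro-bearing carbon at oxygen path.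

Now the transition states. In each one the reacting atoms form a ring of five atoms. I want the progress of the two forming bonds. The bond orders are of Wiberg's kind, in the IAO basis, at B3LYP-D3(BJ)/def2-SVP.

I take the exo path at carbon: C7-C4 stands at 36% of its change in bond order at the transition state of the exo nitro-bearing carbon at carbon path, and O1-C9 stands at 56% of its change in bond order. Of that pair, at the transition state of the exo nitro-bearing carbon at carbon path, O1-C9 is further along than C7-C4. On to the endo path at carbon: C7-C4 stands at 38% of its change in bond order at the transition state of the endo nitro-bearing carbon at carbon path, and O1-C9 stands at 55% of its change in bond order. I cross to the endo path at oxygen: C7-C9 stands at 51% of its change in bond order at the transition state of the endo nitro-bearing carbon at oxygen path, and O1-C4 stands at 41% of its change in bond order. The exo path at oxygen remains: C7-C9 stands at 51% of its change in bond order at the transition state of the exo nitro-bearing carbon at oxygen path, and O1-C4 stands at 39% of its change in bond order.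

Synchronicity is my next question. The paths at carbon show a synchronicity of 0.78 at the transition state of the exo nitro-bearing carbon at carbon path and a synchronicity of 0.82 at the transition state of the endo nitro-bearing carbon at carbon path. The paths at oxygen show a synchronicity of 0.87 at the transition state of the exo nitro-bearing carbon at oxygen path and a synchronicity of 0.89 at the transition state of the endo nitro-bearing carbon at oxygen path. The transition state is central in all four paths.

Now the products. In rising order of the reaction energy in electronic energy between the separate, relaxed molecules of the two sides at ωB97M-V/def2-TZVP//B3LYP-D3(BJ)/def2-SVP in the gas phase: the endo nitro-bearing carbon at oxygen path, -33.7 kcal/mol, and the endo nitro-bearing carbon at carbon path, -33.6 kcal/mol, about the same; the exo nitro-bearing carbon at oxygen path, -31.9 kcal/mol, and the exo nitro-bearing carbon at carbon path, -31.0 kcal/mol, about the same.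

I check the barriers once more. The exo path at carbon has a barrier of 6.2 kcal/mol in electronic energy above the separated molecules at B3LYP-D3(BJ)/def2-SVP in the gas phase on the exo nitro-bearing carbon at carbon path. The endo path at carbon has a barrier of 5.5 kcal/mol in electronic energy above the separated molecules at B3LYP-D3(BJ)/def2-SVP in the gas phase on the endo nitro-bearing carbon at carbon path. The exo path at oxygen has a barrier of 14.3 kcal/mol in electronic energy above the separated molecules at B3LYP-D3(BJ)/def2-SVP in the gas phase on the exo nitro-bearing carbon at oxygen path. The endo path at oxygen has a barrier of 13.8 kcal/mol in electronic energy above the separated molecules at B3LYP-D3(BJ)/def2-SVP in the gas phase on the endo nitro-bearing carbon at oxygen path.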